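I start from the drawing: `c1cc([C:12]2=[CH:8][CH2:5][CH2:6][CH:10]=[CH:4]2)ccn1.Cl[C:9]#[CH:1]>>c1cc(-[c:12]2[cH:4][cH:10][cH:6][cH:5][cH:8]2)ccn1.Cl[CH:9]=[CH2:1]`. H5-C1 and H6-C9 have to form. H5-C5 and C6-H6 have to break. As drawn, from left to right, this step is a transfer of two hydrogens from a cyclohexadiene to an alkyne, drawn as one step. Partner A is `[CH:10]1=[CH:4][C:12](c2ccncc2)=[CH:8][CH2:5][CH2:6]1`, which bears C4, C5, C6, H6, C8, C10, C12 and H5, and partner B is `[CH:1]#[C:9]Cl`, which bears C1 and C9.

Let me read the atoms. C5 and C6 are neighbours in the six-membered ring of partner A, and each carries one of the hydrogens that leave. C12 bears the pyridine ring. C1 and C9 are the two alkyne carbons of partner B, and chlorine sits on C9. H5 goes from C5 to C1. H6 goes from C6 to C9. So the two hydrogens leave adjacent ring carbons and land on adjacent carbons. C1-C9 drops to a double bond. The ring of partner A ends up as a benzene ring.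

Three questions now. Do the two hydrogens travel as a pair, or does one go ahead of the other? How stretched is each bond at the saddle point? And how high is the climb?

I take geometry first. The optimised structure has lengths of 1.55 Å for H5-C1 and 1.53 Å for H6-C9 and 1.24 Å for H5-C5 and 1.23 Å for C6-H6 at the transition state. Next I want a measure of progress. Bond orders are Wiberg bond orders in the IAO basis and charges are IAO charges, at B3LYP-D3(BJ)/def2-SVP. On the forming side, the bond order of H5-C1 at the transition state, 0.29, and that of H6-C9, 0.28, are about the same. On the breaking side, the bond order of H5-C5 at the transition state, 0.63, and that of C6-H6, 0.64, are about the same. Do the members of each pair move as one? Along the path H5-C1 and H6-C9 change together, and along the path H5-C5 and C6-H6 change together. And a breaking bond against a forming one? At the transition state, H5-C5 and H5-C1 are about equally far along. How far has the whole event come? On average the four forming and breaking bonds stand at 31% of their change in bond order at the transition state. I also note a synchronicity of 0.98 at the transition state. The transition state is early, and the path runs in one stage.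

Which way do the electrons lean? I check the frontier orbitals. The gap from the HOMO of partner B to the LUMO of partner A at B3LYP-D3(BJ)/def2-SVP, 6.0 eV, is smaller than the gap from the HOMO of partner A to the LUMO of partner B at B3LYP-D3(BJ)/def2-SVP, 7.0 eV.

Now the height. Unless the sentence names something else, read every energy as electronic energy at ωB97X-D/def2-TZVP on geometries from B3LYP-D3(BJ)/def2-SVP in the gas phase and every barrier as measured from the complex of the two partners. The calculation gives a 34.2 kcal/mol barrier at ωB97X-D/def2-TZVP//B3LYP-D3(BJ)/def2-SVP in the gas phase, in electronic energy, above the complex of the two partners. What does bending the partners into this shape cost? The 20.3 kcal/mol of electronic energy to distort partner A, the 15.0 kcal/mol of electronic energy to distort partner B and the electronic interaction energy of -13.6 kcal/mol between them add up to the barrier of 21.7 kcal/mol in electronic energy above the separated molecules at B3LYP-D3(BJ)/def2-SVP in the gas phase. And where does the step end? The path closes with a -59.1 kcal/mol reaction energy at ωB97X-D/def2-TZVP//B3LYP-D3(BJ)/def2-SVP in the gas phase, in electronic energy, between the minima at the two ends of the path.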